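In `C[C@:9]1([C@@H:7](C)[OH:4])O[CH2:8]1>>C/[C:9](O[CH2:8][OH:4])=[CH:7]\C` the bond to make is C8-O4, and the bonds to break are C9-C8 and C7-O4. The steps of one class all share one pattern of changing bonds between the same elements; in this step a carbon-oxygen bond forms, a carbon-carbon bond breaks, a carbon-oxygen bond breaks and a carbon-carbon single bond becomes a double bond; the members are steps that start from one molecule, taken from two public data sets and computed anew. For the class it counts which bonds change and which of them share an atom, nothing else in the molecule; no member has more than 10 non-hydrogen atoms. The starting molecule is an epoxide, with a three-membered ring of C9, C8 and one oxygen, and an alcohol on its side chain. C8 is the methylene end of that ring and carries two hydrogens. C9 carries no hydrogen: it bears a methyl group and the side-chain carbon C7. C7 bears one hydrogen, a methyl group and the hydroxyl oxygen O4. Both C9 and C7 are drawn as stereocentres. Breaking C9-C8 opens the three-membered ring, and breaking C7-O4 takes the hydroxyl group off the side chain. C9-C7 rises to a double bond. At the saddle point the reacting atoms O4, C7, C9 and C8 form a ring of four atoms. The product is an open-chain enol ether. C8 now bears two oxygens: O4 as its hydroxyl group, and the former ring oxygen, which links it to C9. C7 now bears no oxygen, and its partner in the new double bond is C9. The two barriers told here count from the minimum at the reactant end of the path; in this class one molecule passes through the saddle point; all at B3LYP-D3(BJ)/def2-SVP in the gas phase, the geometries and harmonic frequencies too. Vibrations keep half a quantum each even at absolute zero: the zero-point energy; its change on the way to the saddle point goes into the barrier. A correction of -3.1 kcal/mol leads from this step's barrier of 77.4 kcal/mol in electronic energy to 74.3 kcal/mol with zero-point energy. 325 of this class's steps give a median correction of -3.1 kcal/mol; their middle four fifths span -4.3 kcal/mol to -2.0 kcal/mol; the step told here lies inside that range. The rule to carry over: electronic barrier less 3.1 kcal/mol gives the barrier with zero-point energy, within 1.2 kcal/mol for at least four in five counted steps. On this step the rule predicts 74.3 kcal/mol, the calculation finds 74.3 kcal/mol, 0.0 kcal/mol away, inside the margin.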